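The methyl member: `C[C:1](C)=[N+:9]=[N-:2].C[C:3](C)=[CH2:8]>>C[C:1]1(C)[N:9]=[N:2][C:3](C)(C)[CH2:8]1`. The formyl member: `C[C:1](C)=[N+:9]=[N-:2].C[C:3](C=O)=[CH2:8]>>C[C:1]1(C)[N:9]=[N:2][C@:3](C)(C=O)[CH2:8]1`. As drawn, from left to right, either reaction is a 1,3-dipolar cycloaddition of a diazo compound to an alkene.

Both members share the same diazo compound, in which C1 carries two methyl groups and is doubly bonded to N9, with N9 doubly bonded to the terminal N2; N9 bears the formal positive charge and N2 the formal negative one. Both also share the alkene core, a methylene end C8 doubly bonded to C3. In each reaction two bonds form, C1-C8 and N2-C3, and no bond breaks. C1-N9 and C8-C3 each drop to a single bond. The alkene of the methyl member is isobutene, with two methyl groups on C3. The alkene of the formyl member is methacrolein, with one methyl group and one formyl group on C3. The formyl group takes the place of one methyl group and sits directly on C3, an atom that gains a bond; its carbon-oxygen double bond is drawn unchanged in the product. Each product is a five-membered ring holding a nitrogen-nitrogen double bond. The ring runs from C1 through N9, N2, C3 and C8 back to C1. C1 keeps its two methyl groups in both products; in the product of the formyl member, C3 is a stereocentre, drawn as one enantiomer.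

Each structure is the one optimised in the gas phase, with the solvent model added by a single-point calculation; both members' barriers are counted from the separated molecules; no lower barrier is named where the two lie within 1.0 kcal/mol; all barriers here are electronic energies from one level, B3LYP-D3(BJ)/def2-SVP. In the gas phase one finds a barrier of 10.5 kcal/mol for the methyl member and of 3.0 kcal/mol for the formyl member; between the two lies a gap of 7.5 kcal/mol, the formyl member being the lower. In a conductor-like polarizable continuum model of acetonitrile, the methyl member has a barrier of 11.5 kcal/mol and the formyl member one of 2.9 kcal/mol; between the two lies a gap of 8.6 kcal/mol, the formyl member being the lower. The methyl member's barrier moves by +1.0 kcal/mol from the gas phase to the conductor-like model of acetonitrile, the formyl member's by -0.1 kcal/mol; the gap, the formyl member's barrier less the methyl member's, goes from -7.5 kcal/mol to -8.6 kcal/mol: a move of 1.1 kcal/mol. Across 122 counted pairs of 141 reactions in this class, the sizes of the moves have these medians: 0.8 kcal/mol for a barrier, 0.5 kcal/mol for a gap; for eight of ten gaps the move is 1.1 kcal/mol or less; where the gap is called in the gas phase, in 101 pairs, the order holds in the conductor-like model of acetonitrile in 96, turns in none and is too close to call in 5; the count takes in this pair too. With a further pair of the class in view, carry the gap over from the gas phase to the conductor-like model of acetonitrile unchanged and allow 1.1 kcal/mol, which covers eight cases of ten; a barrier by itself moves by 0.8 kcal/mol in the median, more than a gap (0.5 kcal/mol) but less than twice as far; how true the continuum model is lies outside these numbers. This pair's own move of the gap, 1.1 kcal/mol, lies within the 1.1 kcal/mol that covers eight cases of ten; the order of the two holds, with the formyl member the lower in the gas phase as in the conductor-like model of acetonitrile.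

How often such an estimate holds was counted on some computed cases of the class; for further cases it may hold less often.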